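The question is which bonds change when these two molecules react, and how high the barrier of the step is.

In the reaction as drawn, `[F:7][C:4][F:5].CC(C)(c1cccc([N+](=O)[O-])c1)[C:2]#[CH:9]>>CC(C)(c1cccc([N+](=O)[O-])c1)[C:2]1=[CH:9][C@@:4]1([F:7])[F:5]`, C4 carries two fluorine atoms, F5 and F7, and no third group. C9 is the end of a carbon-carbon triple bond and bears one hydrogen. C2 is the inner carbon of that triple bond; it bears a quaternary carbon, which in turn holds two methyl groups and a benzene ring. The nitro group stands on that ring, meta to the quaternary carbon. The two ends of the triple bond thus differ as drawn: one bears a hydrogen, the other a carbon with no hydrogen on it. So the left side shows difluorocarbene, whose carbon has two neighbours, and a terminal alkyne.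

Now the right side. C2 and C9 are still bonded to each other, and C4 is bonded to both of them. A ring of three carbon atoms has closed, and the product is a cyclopropene with two fluorines on its saturated carbon. C4-C9 forms and C4-C2 forms, and C9-C2 is drawn as a double bond in the ring. C4 keeps F5 and F7 and has four neighbours on this side. C9 keeps its hydrogen, and C2 keeps the quaternary carbon. The benzene ring, the nitro group and the methyl groups are drawn the same on both sides, and every atom of the left side appears on the right. The step is thus the addition of one carbon atom across a triple bond, with both new bonds meeting at C4.

How high is the barrier to this addition?

No structure was relaxed in a solvent: each number there rests on single points at the gas-phase geometries and is set against the gas phase; energies are electronic, at B3LYP-D3(BJ)/def2-SVP, the barrier counted from the complex of the two partners; 0.5 kcal/mol or less counts as about the same. The calculation gives this addition a barrier of 8.8 kcal/mol in the gas phase. For acetonitrile, the conductor-like model raises the barrier by 0.2 kcal/mol; SMD lowers it by 0.6 kcal/mol: the first counts as about the same as in the gas phase. For toluene, the conductor-like model raises the barrier by 0.1 kcal/mol; SMD lowers it by 0.9 kcal/mol: the first counts as about the same as in the gas phase. Acetonitrile and toluene leave the barrier about where the other does, 0.1 kcal/mol apart, both in the conductor-like model. Charges are IAO charges. The labelled atoms are C4, the carbene carbon that carries F5 and F7, and C2 and C9, the two alkyne carbons; at them C4-C9 and C4-C2 form, and C9-C2 is drawn triple on the left and double on the right. Signs aside, the labelled atoms bear about as much charge at the transition state as at the reactant end of the path. In every 100 steps computed alike whose labelled atoms bear about as much charge, signs aside, at the transition state, acetonitrile in the conductor-like model lowers the barrier in 46, raises it in 18 and leaves it about the same in 36: this step belongs to the 36 with about the same barrier; in SMD acetonitrile lowers this step's barrier.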